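The bonds at stake can be read from the labelled reaction `Fc1ccccc1[C@@H:6]1[CH2:5][C:1](c2ccccc2)=[N:4]1>>Fc1ccccc1/[CH:6]=[N:4]\[C:1](c1ccccc1)=[CH2:5]`. C5-C6 breaks, C5-C1 rises to a double bond, N4-C6 rises to a double bond, and C1-N4 drops to a single bond. The drawn reactant holds a ring of four atoms, and the product is an open chain. In that chain N4 links C6, which bears the fluorophenyl group, to C1, which bears the phenyl group and the methylene end C5. As drawn, from left to right, this step is a four-electron ring opening of a 1-azetine.

How high is the saddle point between ring and chain? Does its height stay the same number when the kind of energy changes? From which minimum is it counted, and where does the step lead?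

For the energies of this discussion, the level is ωB97M-V/def2-TZVP//B3LYP-D3(BJ)/def2-SVP in the gas phase and the energies are given in electronic energy, unless something else is named; a barrier is counted from the reactant at its lowest located minimum. The calculation places the saddle point at a barrier of 40.5 kcal/mol in electronic energy above the reactant at its lowest located minimum at ωB97M-V/def2-TZVP//B3LYP-D3(BJ)/def2-SVP in the gas phase. The zero-point energy is the next term to enter, and with it the step has a barrier of 38.6 kcal/mol in electronic energy with zero-point energy above the reactant at its lowest located minimum at ωB97M-V/def2-TZVP//B3LYP-D3(BJ)/def2-SVP in the gas phase. Enthalpy is the following kind of energy, and there the saddle point stands at a barrier of 38.6 kcal/mol in enthalpy above the reactant at its lowest located minimum at ωB97M-V/def2-TZVP//B3LYP-D3(BJ)/def2-SVP in the gas phase.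

The free energy of activation is the difference in Gibbs free energy between the saddle point and the reactant, the quantity that enters the rate expression of transition state theory. The harmonic treatment gives a barrier of 38.9 kcal/mol in free energy (harmonic, 1 atm) above the reactant at its lowest located minimum at ωB97M-V/def2-TZVP//B3LYP-D3(BJ)/def2-SVP in the gas phase. Seen as a shift, going from electronic energy to free energy (harmonic, 1 atm) at B3LYP-D3(BJ)/def2-SVP in the gas phase lowers the barrier, counted from the reactant at its lowest located minimum, by 1.6 kcal/mol. Treating the low modes after Grimme gives a barrier of 38.8 kcal/mol in free energy (low modes after Grimme, 1 atm) above the reactant at its lowest located minimum at ωB97M-V/def2-TZVP//B3LYP-D3(BJ)/def2-SVP in the gas phase. The standard state is the last variable here, and the harmonic treatment then stands at a barrier of 38.9 kcal/mol in free energy (harmonic, 1 M) above the reactant at its lowest located minimum at ωB97M-V/def2-TZVP//B3LYP-D3(BJ)/def2-SVP in the gas phase. The low-mode treatment stands at a barrier of 38.8 kcal/mol in free energy (low modes after Grimme, 1 M) above the reactant at its lowest located minimum at ωB97M-V/def2-TZVP//B3LYP-D3(BJ)/def2-SVP in the gas phase.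

The zero of the count remains. The path has a minimum of its own at the reactant end, and this is a second starting point. Counted from there, the climb is a barrier of 40.4 kcal/mol in electronic energy above the minimum at the reactant end of the path at ωB97M-V/def2-TZVP//B3LYP-D3(BJ)/def2-SVP in the gas phase.

Where does the step lead? The step has a reaction energy of 3.2 kcal/mol in electronic energy between the minima at the two ends of the path at ωB97M-V/def2-TZVP//B3LYP-D3(BJ)/def2-SVP in the gas phase. The path shows a reaction energy of -1.8 kcal/mol in electronic energy between the minima at the two ends of the path at B3LYP-D3(BJ)/def2-SVP in the gas phase.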